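`C[C:8](=[CH2:7])[CH-:6][N+:5](c1cccc(Cl)c1)=[CH2:3]`

Which bonds have to be made and broken among C3, C7, C6, C8 and N5? Here is the step as drawn: `C[C:8](=[CH2:7])[CH-:6][N+:5](c1cccc(Cl)c1)=[CH2:3]>>C[C:8]1=[CH:6][N:5](c2cccc(Cl)c2)[CH2:3][CH2:7]1`. As drawn, from left to right, this step is a 1,5-electrocyclisation of a C-vinyl azomethine ylide.

Start with the left side. What do you have there? An open chain of five heavy atoms, running C7, C8, C6, N5, C3. C7 is a methylene end, double-bonded to C8. C8 carries a methyl group and is singly bonded to C6, which bears one hydrogen and the formal negative charge. N5 bears the formal positive charge and carries a phenyl ring with chlorine meta to the nitrogen. It is double-bonded to C3, the other methylene end.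

Now the right side. What do you see? A five-membered ring whose members are N5, C3, C7, C8 and C6. Which bond is new? C3-C7 forms and joins the two methylene ends. What is gone? No bond breaks. N5-C3 drops to a single bond, C8-C7 drops to a single bond, and C6-C8 rises to a double bond. And the formal charges on the right? N5 and C6 are both neutral as drawn.

One set of geometries, optimised at B3LYP-D3(BJ)/def2-SVP, serves both levels; all energies are electronic energies in the gas phase; reaction energies are differences between the reactant and the product, each at its lowest located minimum. The reaction energy of this step is -46.9 kcal/mol at B3LYP-D3(BJ)/def2-SVP, -43.0 kcal/mol at B3LYP-D3(BJ)/def2-TZVP, a shift of +3.9 kcal/mol. For this class (124 counted steps), the shift has its median at +2.9 kcal/mol; +2.3 kcal/mol to +3.9 kcal/mol holds eight of ten; among those counted, this step lies at the upper end of that span. As to a further step of the class, add 2.9 kcal/mol to the value at B3LYP-D3(BJ)/def2-SVP, and the result estimates its reaction energy at B3LYP-D3(BJ)/def2-TZVP, with a margin of 1.0 kcal/mol, that span's farthest reach from its median; the margin is on the shift between the two levels alone, not on how accurate either level is. Applied to this step, the rule turns -46.9 kcal/mol into -44.0 kcal/mol (plus 2.9 kcal/mol), against -43.0 kcal/mol at B3LYP-D3(BJ)/def2-TZVP, a gap of 1.0 kcal/mol, inside the margin.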